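`CN(C)C(=O)[C@@H:8]([CH3:9])[N+:4](C)(C)[O-:6]`

On C8 sit a dimethylamide group, the methyl carbon C9 and the charged nitrogen N4, in the step `CN(C)C(=O)[C@@H:8]([CH3:9])[N+:4](C)(C)[O-:6]>>CN(C)C(=O)[CH:8]=[CH2:9].C[N:4](C)[OH:6]`.

As drawn, from left to right, this step is a Cope elimination.

What is the molecule on the left? It is `CN(C)C(=O)[C@@H:8]([CH3:9])[N+:4](C)(C)[O-:6]`, one molecule with two formal charges and no net charge. The group on C8 is an amine oxide: N4 carries the positive formal charge and O6, bonded to N4, the negative one. C8 is a stereocentre as drawn, and H9 is one of the three hydrogens on C9.

What stands on the right? Two neutral molecules. `CN(C)C(=O)[CH:8]=[CH2:9]` is an unsaturated amide with C9 as its methylene end. `C[N:4](C)[OH:6]` is a hydroxylamine in which the former H9 stands on O6. Neither carries a formal charge, and C8 is no stereocentre on this side.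

Which bonds are gone? C8-N4 breaks, and this parts the nitrogen from the carbon skeleton of the amide. H9-C9 breaks as well.

Which bonds are new? H9-O6 forms, joining the hydrogen from C9 to the oxygen that held the negative charge. C9-C8 rises to a double bond.

Both reaction energies are taken between the separate, relaxed molecules of the two sides, the reactant side's energy being taken off the product side's; geometries, harmonic frequencies and energies are all computed at B3LYP-D3(BJ)/def2-SVP in the gas phase; throughout this class one molecule becomes two; free energies are for ideal gases at 298.15 K, each species at 1 atm. In electronic energy the reaction energy is 10.6 kcal/mol, in free energy -7.8 kcal/mol: this step's correction comes to -18.4 kcal/mol. The entropy term alone comes to -15.5 kcal/mol: two molecules move and turn freely where one did, and what was vibration is now free motion; the remaining -2.9 kcal/mol of the correction comes from zero-point energy and thermal enthalpy. Class aside, over 8,144 computed steps in which one molecule becomes two, none larger than 24 non-hydrogen atoms, the median correction is -15.1 kcal/mol, four in five from -17.1 kcal/mol to -13.3 kcal/mol; a step of an unknown class can go by this: take 15.1 kcal/mol off its electronic reaction energy, give or take 2.0 kcal/mol. The margin is too narrow for some kinds of splitting, though, which take off about 18 kcal/mol. Within the class, over 66 counted steps, the correction has its median at -17.1 kcal/mol; -18.4 kcal/mol to -16.2 kcal/mol holds four of five; this step lies at the lower end of that range. The reaction energy in free energy of a further step of this class is estimated by its electronic reaction energy less 17.1 kcal/mol, the margin being 1.3 kcal/mol, as far as that range reaches from the median; what the margin covers is the correction's spread, not the error of a reaction energy. On this step the coarser rule gives -4.5 kcal/mol against -7.8 kcal/mol computed: 3.3 kcal/mol apart, outside the coarser rule's margin of 2.0 kcal/mol. Worked with the class's median, 10.6 kcal/mol less 17.1 kcal/mol comes to -6.5 kcal/mol, 1.3 kcal/mol from the computed -7.8 kcal/mol, inside the class's margin of 1.3 kcal/mol; of the two the class's rule lands nearer.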